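`[Pd:5]([Br:2])([CH2:6][CH2:3]c1c(c2c(ncnc2N)n1[C@@H]1[C@@H](O)[C@@H]([C@H](CO)O1)O)C(=O)N)<-[P:1](c1ccccc1-c1c(OC)cccc1OC)(C1CCCCC1)C1CCCCC1`

A: The organic partner is a fused pair of rings, a five-membered pyrrole ring on a six-membered pyrimidine ring, and it sits on Pd5 through C6, the end of a chain C6-C3 attached to the pyrrole carbon beside the ring nitrogen. That nitrogen carries a sugar ring, the next pyrrole carbon carries a carboxamide, and the pyrimidine ring carries an amino group. Here is the step: `[Pd:5]([Br:2])([CH2:6][CH2:3]c1c(c2c(ncnc2N)n1[C@@H]1[C@@H](O)[C@@H]([C@H](CO)O1)O)C(=O)N)<-[P:1](c1ccccc1-c1c(OC)cccc1OC)(C1CCCCC1)C1CCCCC1>>[PdH:5]<-1(<-[P:1](C2CCCCC2)(c2ccccc2-c2c(OC)cccc2OC)C2CCCCC2)(<-[CH2:6]=[CH:3]1c1n(c2c(c1C(N)=O)c(ncn2)N)[C@H]1O[C@H]([C@@H](O)[C@@H]1O)CO)[Br:2]`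

B: The drawing shows a beta-hydride elimination at palladium.

A: What else sits on Pd5?

B: The ligands of Pd5 at the start include a dimethoxybiphenylyl dicyclohexylphosphine and bromide. At the start H3 and C3 are held by Pd5 in an agostic contact, which the drawing omits. An arrow in the drawing marks a ligand atom that lends electrons to the metal, and arrows from neighbouring carbons stand together for one side-on hold.

A: Which bonds change?

B: As drawn, Pd5-H3 forms, and C3-H3 breaks; C3 joins Pd5 as part of the bound alkene.

A: Behind both geometries and energies stands a neural network potential, OrbMol v2.

B: A forecaster was given the drawing, the type of step and a note on the start, and no number. It reasoned that the agostic start had already paid for opening a coordination site, leaving only a short shift of H3 from C3 to the metal, and it looked for a small barrier. It thought a hydride landing roughly where C6 sat, opposite the phosphine, would be uncomfortable and would hold the final form above the start. It judged that the phosphine's flanks crowded the metal yet left room for the alkene, and that this changed little along the path. It gave the electron-rich pyrrole ring on C3 a slight lowering of both barrier and uphill cost, limited by a twist from the amide and the sugar. With the final form uphill, it placed the saddle late, with Pd5-H3 almost formed and C3-H3 well stretched.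

A: OrbMol v2 imitates ωB97M-V/def2-TZVPD, and a small network trained at that level on similar steps corrected the electronic energies. Zero-point energy is left out of the electronic energies, while a hydrogen moves in this step. The measure is gas-phase electronic energy, from the starting minimum. The calculation returns an activation barrier of 6.5 kcal/mol. A single initial conformer stands behind the barrier. For the barrier the guess came to 6.0 kcal/mol, 0.5 kcal/mol too low.

B: The step ends 3.0 kcal/mol above its start. The guess of 3.0 kcal/mol for end minus start met the computed value.

A: What happens around H3?

B: In the starting form C3-H3 is 1.16 Å, at the top of the barrier 1.68 Å. On C3-H3 at the transition state the forecaster said 1.52 Å, which is 0.16 Å too short. Pd5-H3 is 1.56 Å at the top of the barrier and 1.52 Å in the final form. The guess for Pd5-H3 at the transition state, 1.58 Å, came out 0.02 Å too long.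

A: And the carbons of the chain?

B: In the starting form Pd5-C3 is 2.38 Å, at the top of the barrier 2.25 Å. In the starting form Pd5-C6 is 2.00 Å, at the top of the barrier 2.12 Å, in the final form 2.34 Å. At the top of the barrier C6-C3 comes to 1.40 Å; it is 1.49 Å in the starting form and 1.36 Å in the final form.

A: What do the phosphine and the bromide do?

B: Pd5-P1 measures 2.38 Å at the top of the barrier, against 2.46 Å in the starting form and 2.30 Å in the final form. Pd5-Br2 moves from 2.46 Å in the starting form to 2.55 Å at the top of the barrier and to 2.60 Å in the final form. The angle P1-Pd5-H3 moves from 97° at the top of the barrier to 82° in the final form. At the start C6 stands across Pd5 from P1, at the end the former H3 from Br2; forms with the ligands rearranged were left out. The forecaster was wrong to expect the hydride roughly where C6 sat: it lands beside the phosphine, not opposite it.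

A: Just this step of the cycle was calculated.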